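`C/[N:7]=[N+:8](\C)[N-:5]C(=O)C(F)(F)F.C[CH:1]=[CH2:6]>>C[N:7]1[N:8](C)[N:5](C(=O)C(F)(F)F)[CH2:6][C@@H:1]1C`

`C/[N:7]=[N+:8](\C)[N-:5]C(=O)C(F)(F)F.CC(=O)O[CH:1]=[CH2:6]>>CC(=O)O[C@H:1]1[N:7](C)[N:8](C)[N:5](C(=O)C(F)(F)F)[CH2:6]1`

Taken from left to right as drawn, the one reaction is a 1,3-dipolar cycloaddition of an azimine to an alkene and so is the other.

Both members start from one and the same azimine, with a methyl group on N7, a methyl group on N8 and a trifluoroacetyl group on N5. As drawn, N7 is joined to N8 by a double bond, N8 carries the formal plus charge and N5 the formal minus charge. The partner on each left-hand side is an alkene with a methylene end, C6, and a C1 end that bears one hydrogen and the varied group. Each left-hand side is two separate molecules. Each right-hand side is one molecule, built on a five-membered ring of N7, N8, N5, C6 and C1.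

The bond changes are shared by both members. Two bonds form: N7-C1 and N5-C6. N7-N8 drops to a single bond, and C1-C6 drops to a single bond. The formal charges on N8 and N5 are gone on the right-hand side.

The one group that is changed is the group on C1. The methyl member has a methyl group there, joined through its carbon, and the acetoxy member has an acetoxy group, joined through its oxygen. On the left-hand side, that group sits on C1 as an alkene carbon. On the right-hand side, it sits on C1 as a ring atom bonded to N7 and C6.

Lower means further towards the negative; at 1.0 kcal/mol or less apart, two reaction energies are too close to call; the same structures, those optimised in the gas phase, are used in both media; the level B3LYP-D3(BJ)/def2-SVP and electronic energy are common to the four reaction energies; right-hand side less left-hand side, taken between the separate, relaxed molecules of the two sides: that is either member's reaction energy.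

The reaction energies in the gas phase are -44.8 kcal/mol (the methyl member) and -48.1 kcal/mol (the acetoxy member): a difference of 3.3 kcal/mol, and the acetoxy member lies lower.

Taken in a conductor-like polarizable continuum model of toluene, the reaction energy is -41.6 kcal/mol in the methyl member's case and -44.6 kcal/mol in the acetoxy member's: the acetoxy member is lower in reaction energy by 3.0 kcal/mol.

On paper, the acetoxy member's reaction forwards and the methyl member's backwards add up to an exchange, whose energy is the acetoxy member's reaction energy less the methyl member's.

From the gas phase to the conductor-like model of toluene, +3.2 kcal/mol is the shift of the methyl member's reaction energy and +3.5 kcal/mol that of the acetoxy member's; that takes the difference from -3.3 kcal/mol to -3.0 kcal/mol: a change of 0.3 kcal/mol.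

For this class the count runs over 289 pairs, which draw on 214 reactions: 0.5 kcal/mol is the median size of a difference's change, 3.3 kcal/mol that of a reaction energy's shift; in eight pairs out of ten the change is 0.9 kcal/mol or less; a lower member can be named in the gas phase in 224 pairs: in the conductor-like model of toluene the same member is lower in 207, the other in none, and the call is too close in 17; that count includes this pair.

Given a further pair from this class, no correction is applied: the difference in the gas phase is taken over in the conductor-like model of toluene, and eight times out of ten that misses by 0.9 kcal/mol or less; the lower member stays the lower in 207 of 224 pairs that can be ranked; the 0.5 kcal/mol of a difference compares with 3.3 kcal/mol for a reaction energy on its own: at least double; the accuracy of the continuum model is not what these counts test.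

In this pair the difference changes by 0.3 kcal/mol, within the rule's 0.9 kcal/mol; in the gas phase as in the conductor-like model of toluene, the lower reaction energy belongs to the acetoxy member.

How often such an estimate holds was counted on some computed cases of the class; for further cases it may hold less often.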